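Look first at what sits on the reacting atoms. The diene `[CH2:9]=[CH:7][CH:4]=[CH2:8]` is bare: C9 and C8 are methylene ends, C7 and C4 each carry one hydrogen. The other partner, `[CH2:6]=[C:3](Br)C(=O)OC`, is lopsided. C3 carries both a bromine atom and the methyl ester group, while C6 is a plain methylene end.

What must happen? C9-C6 forms and C8-C3 forms, so a six-membered carbon ring closes. C9-C7, C4-C8 and C6-C3 each drop to a single bond, and C7-C4 rises to a double bond. The product is `COC(=O)[C@@]1(Br)CC=CCC1`, and the path taken here is the endo one with the diene s-cis.

How would you estimate the energies from the structures alone? The forecaster reasoned that trading two pi bonds for two sigma bonds should make the step strongly favourable. It thought that a ring carbon bearing both bromine and ester would leave the product somewhat less stable than in a simple case. For the barrier, the forecaster argued that the ester group should make the alkene a better partner than ethylene. The two substituents on C3 were expected to give part of that advantage back.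

Now you need a convention: energies are given in electronic energy at ωB97M-V/def2-TZVP//B3LYP-D3(BJ)/def2-SVP in the gas phase, unless something else is named, and a barrier is counted from the separated molecules. For this saddle point the calculation gives a 16.7 kcal/mol barrier in electronic energy above the separated molecules at ωB97M-V/def2-TZVP//B3LYP-D3(BJ)/def2-SVP in the gas phase. On that climb, the blind forecast of 19.0 kcal/mol for the barrier in electronic energy above the separated molecules at ωB97M-V/def2-TZVP//B3LYP-D3(BJ)/def2-SVP in the gas phase came out 2.3 kcal/mol too high. Beyond the saddle point lies a -50.4 kcal/mol reaction energy in electronic energy between the separate, relaxed molecules of the two sides at ωB97M-V/def2-TZVP//B3LYP-D3(BJ)/def2-SVP in the gas phase. The blind forecast of -38.0 kcal/mol for the reaction energy in electronic energy between the separate, relaxed molecules of the two sides at ωB97M-V/def2-TZVP//B3LYP-D3(BJ)/def2-SVP in the gas phase came out 12.4 kcal/mol too high.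

From where else can you count? The two partners form a complex, and starting there you find an 18.7 kcal/mol barrier in electronic energy above the complex of the two partners at ωB97M-V/def2-TZVP//B3LYP-D3(BJ)/def2-SVP in the gas phase.

What do other levels make of the same geometries? Side by side, with the saddle point and the minima on both sides kept as optimised at B3LYP-D3(BJ)/def2-SVP, the barrier in electronic energy above the separated molecules in the gas phase comes to 9.7 kcal/mol at B3LYP-D3(BJ)/def2-SVP, 9.3 kcal/mol at B3LYP-D3(BJ)/6-31G(d), 14.0 kcal/mol at ωB97X-D/def2-SVP and 16.7 kcal/mol at ωB97M-V/def2-TZVP. Taking the shifts one at a time, in electronic energy in the gas phase, the change from B3LYP-D3(BJ)/def2-SVP to B3LYP-D3(BJ)/6-31G(d)//B3LYP-D3(BJ)/def2-SVP moves the barrier, counted from the separated molecules, by 0.3 kcal/mol, which counts as about the same. For the other functional, in electronic energy in the gas phase, the change from B3LYP-D3(BJ)/def2-SVP to ωB97X-D/def2-SVP//B3LYP-D3(BJ)/def2-SVP raises the barrier, counted from the separated molecules, by 4.4 kcal/mol.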